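`CO[C:1]1=[CH:3][CH2:8][O:5][S@:6](=O)[CH2:9]1`

The bonds C9-S6 and C8-O5 have to break in `CO[C:1]1=[CH:3][CH2:8][O:5][S@:6](=O)[CH2:9]1>>CO[C:1]([CH:3]=[CH2:8])=[CH2:9].O=[S:6]=[O:5]`. The step drawn here, read from left to right, is a retro-hetero-Diels-Alder loss of sulfur dioxide from a sultine to a diene. The sultine `CO[C:1]1=[CH:3][CH2:8][O:5][S@:6](=O)[CH2:9]1` is a six-membered ring of C1, C3, C8, O5, S6 and C9, with a double bond between C1 and C3. A methoxy group sits on C1, C3 carries one hydrogen, and C8 and C9 are methylene carbons. S6 is a stereocentre that bears an exocyclic oxygen beside its ring partners O5 and C9. Two separate molecules stand on the product side. The diene `[CH2:8]=[CH:3][C:1](=[CH2:9])OC` has the four-carbon chain C9, C1, C3, C8, with methylene ends at C9 and C8. Sulfur dioxide `O=[S:6]=[O:5]` holds S6 between O5 and the former exocyclic oxygen. No new bond joins atoms that were unbonded in the sultine. C9-C1 rises to a double bond, C3-C8 rises to a double bond, and O5-S6 rises to a double bond, while C1-C3 drops to a single bond. The geometries come from B3LYP-D3(BJ)/def2-SVP and stay the same at both levels; all energies are electronic energies in the gas phase; by reaction energy is meant the difference between the separate, relaxed molecules of the two sides. From B3LYP/def2-SVP to B3LYP-D3(BJ)/def2-SVP this step's reaction energy goes from 8.1 kcal/mol to 14.3 kcal/mol, a shift of +6.2 kcal/mol. For this class (326 counted steps), the shift has a median of +7.7 kcal/mol, eight of ten from +6.0 kcal/mol to +8.9 kcal/mol; this step, one of those counted, lies inside that span. For a further step of this class, the class's rule gives its reaction energy at B3LYP-D3(BJ)/def2-SVP as the one at B3LYP/def2-SVP plus 7.7 kcal/mol, give or take 1.7 kcal/mol, that span's farthest reach from its median; the margin is on the shift between the two levels alone, not on how accurate either level is. For this step the rule yields 8.1 kcal/mol plus 7.7 kcal/mol, that is 15.8 kcal/mol; the calculation at B3LYP-D3(BJ)/def2-SVP has 14.3 kcal/mol, 1.5 kcal/mol away, inside the margin. The def2-SVP basis is too small for the bonds of oxidised sulfur. B3LYP-D3(BJ)/def2-SVP puts this step's reaction energy too high: on the same geometries ωB97M-V/def2-TZVP gives +8.7 kcal/mol.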